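In `[CH:6]#[N+:7][NH-:9].CCC[CH:4]=[CH2:3]>>CCC[C@H:4]1[CH:6]=[N:7][NH:9][CH2:3]1`, C6 and N9 each carry one hydrogen beside their bond to N7, C3 is a methylene end with two hydrogens, and C4 carries one hydrogen and a propyl chain. As drawn, from left to right, this step is a 1,3-dipolar cycloaddition of a nitrile imine to an alkene. The left side holds two molecules. One is the nitrile imine, a chain of C6, N7 and N9, drawn with a formal plus charge on N7 and a formal minus charge on N9. The other is pentene, an open-chain alkene with its double bond C4-C3 at the end of the chain. The right side holds one neutral molecule, a five-membered ring of C4, C6, N7, N9 and C3. Two bonds are new there: C6-C4 joins the carbon end of the nitrile imine to the alkene carbon with the chain, and N9-C3 joins its nitrogen end to the methylene end. C4-C3 drops to a single bond, and C6-N7, triple on the left, is a double bond in the ring. C4, now a ring carbon, is drawn as a stereocentre. The geometries come from B3LYP-D3(BJ)/def2-SVP and stay the same at both levels; reaction energies are differences between the separate, relaxed molecules of the two sides; the comparison is of electronic energies in the gas phase. For this step the calculation gives a reaction energy of -62.1 kcal/mol at B3LYP-D3(BJ)/def2-SVP and of -67.3 kcal/mol at ωB97M-V/def2-TZVP: a shift of -5.2 kcal/mol. For this class (323 counted steps), the shift has a median of -5.1 kcal/mol, eight of ten from -6.4 kcal/mol to -2.9 kcal/mol; this step, one of those counted, lies inside that span. With a further step of this class in hand, take 5.1 kcal/mol off its reaction energy at B3LYP-D3(BJ)/def2-SVP to estimate the one at ωB97M-V/def2-TZVP, usually to within 2.2 kcal/mol, as far as that span reaches from the median; it is the shift's spread that the margin measures: how near either level comes to the true value is another matter. Applied to this step, the rule turns -62.1 kcal/mol into -67.2 kcal/mol (less 5.1 kcal/mol); at ωB97M-V/def2-TZVP the calculation gives -67.3 kcal/mol; the difference, 0.1 kcal/mol, is inside the margin.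

How often such an estimate holds was counted on some computed cases of the class; for further cases it may hold less often.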